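Begin with the groups at the reacting atoms in `F[C:5]F.C[C:7](C)=[CH:2]Cl>>C[C:7]1(C)[C:5](F)(F)[C@@H:2]1Cl`. As drawn, from left to right, this step is an addition of a singlet carbene to an alkene (cyclopropanation). What sits on the carbene carbon? C5 carries two fluorines and nothing else. And on the alkene? You have a double bond, C7-C2, with two different ends: C7 bears two methyl groups, and C2 bears one chlorine and one hydrogen. Which bonds change? Two bonds form, C5-C7 and C5-C2, both at the carbene carbon C5, and C7-C2 drops to a single bond. What is new in the product? A three-membered ring of C5, C7 and C2, with each of these atoms now in two ring bonds and C2 drawn as a stereocentre. On geometries from B3LYP-D3(BJ)/def2-SVP throughout: electronic energies in the gas phase, with barriers from the separated molecules. This step's barrier is 6.6 kcal/mol at B3LYP/def2-SVP and 2.1 kcal/mol at B3LYP-D3(BJ)/def2-SVP: it moves by -4.5 kcal/mol. In its class 34 steps are computed alike, median move -5.0 kcal/mol; eight of ten of those steps lie between -5.6 kcal/mol and -3.8 kcal/mol: this step lies inside that span. What carries over to a next step computed alike is the barrier at B3LYP/def2-SVP plus the class's median, with an allowance of 1.2 kcal/mol, as an estimate of the barrier at B3LYP-D3(BJ)/def2-SVP: the sum lay that near in eight of ten or more of the steps counted. This step's own barriers, 6.6 kcal/mol at B3LYP/def2-SVP and 2.1 kcal/mol at B3LYP-D3(BJ)/def2-SVP, differ by 4.5 kcal/mol; the median puts the sum at 1.6 kcal/mol, a distance of 0.5 kcal/mol: within the allowance. This step is one of the 34 steps counted.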